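`C[BH-:7](C)[N+:9](c1ccoc1)=[C:5](C)C`

Question: what changes at the reacting atoms of this step, from the left side of the drawing to the right?

Two methyl groups sit on B7, a further two on C5, and N9, bonded to both, carries a furan ring: `C[BH-:7](C)[N+:9](c1ccoc1)=[C:5](C)C>>C[B:7](C)[N:9](c1ccoc1)[CH:5](C)C`. As drawn, from left to right, this step is a hydride shift from boron to carbon in the Lewis adduct of a borane and an imine. The step starts from the Lewis adduct of the borane and the imine, and the B-N bond stays; the saddle point and the path are computed here for that adduct alone, in the gas phase.

The reactant has four bonds at B7, to the two methyl carbons, to N9 and to H7, and B7 carries the formal negative charge. N9 carries the formal positive charge: it is bonded to B7, to a carbon of the furan ring, and doubly to C5. That ring carbon has one carbon between it and the ring oxygen. C5 has three neighbours in the reactant: N9 and the two methyl carbons.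

The product is a neutral molecule with three bonds at B7, to the two methyl carbons and to N9. N9 has three single bonds, to B7, to C5 and to the ring carbon. C5 has four neighbours: N9, the two methyl carbons and the former H7. New on the product side is H7-C5. Gone is B7-H7, as H7 passes from boron to carbon. C5-N9 drops to a single bond.

The energies are electronic, in the gas phase; reaction energies are differences between the reactant and the product, each at its lowest located minimum; only the level of the energy changes: the geometries are those of B3LYP-D3(BJ)/def2-SVP. This step's reaction energy is -32.5 kcal/mol at B3LYP-D3(BJ)/def2-SVP and -31.1 kcal/mol at B3LYP-D3(BJ)/def2-TZVP; that is a shift of +1.4 kcal/mol. In this class, with 90 steps counted, the median shift is +1.3 kcal/mol and eight of ten fall between +0.9 kcal/mol and +1.6 kcal/mol; this step, one of those counted, lies inside that span. Given a further step of the class, the reaction energy at B3LYP-D3(BJ)/def2-TZVP is estimated as the one at B3LYP-D3(BJ)/def2-SVP plus 1.3 kcal/mol, with a margin of 0.4 kcal/mol, as far as that span reaches from the median; that margin is on the change of level alone. Worked on this step, -32.5 kcal/mol plus 1.3 kcal/mol makes -31.2 kcal/mol, against -31.1 kcal/mol at B3LYP-D3(BJ)/def2-TZVP; the difference, 0.1 kcal/mol, is inside the margin.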